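In `CC(C)O[C@@H:4]1[CH:1]=[CH:7][CH2:6][S:3]1(=O)=O`, C4 carries an isopropoxy group through its oxygen and is bonded to the sulfur S3, which bears two further oxygens. C1 stands next to C4 and is joined by a double bond to C7. C7 is bonded to the methylene carbon C6, and C6 is bonded to S3. These five atoms make a five-membered ring.

The products as drawn are `[CH2:6]=[CH:7]/[CH:1]=[CH:4]/OC(C)C` and `O=[S:3]=O`. C4-S3 and C6-S3 both break in the same step, and S3 leaves as sulfur dioxide with its two oxygens. C4-C1 rises to a double bond, C7-C6 rises to a double bond, and C1-C7 drops to a single bond.

The saddle point of this step and the minima on both sides were optimised at B3LYP-D3(BJ)/def2-SVP in the gas phase. The two other levels, B3LYP/6-31G(d) and B3LYP-D3(BJ)/6-31G(d), are single points on those geometries. How high is the barrier at each of the three levels?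

Barriers are counted from the reactant at its lowest located minimum; unless something else is named they are given in electronic energy, in the gas phase, at B3LYP-D3(BJ)/def2-SVP. The step faces a barrier in electronic energy above the reactant at its lowest located minimum at B3LYP-D3(BJ)/def2-SVP in the gas phase that comes to 11.8 kcal/mol. A single point at the first of the other levels yields a barrier in electronic energy above the reactant at its lowest located minimum at B3LYP/6-31G(d)//B3LYP-D3(BJ)/def2-SVP in the gas phase that comes to 13.7 kcal/mol. The second single point yields a barrier in electronic energy above the reactant at its lowest located minimum at B3LYP-D3(BJ)/6-31G(d)//B3LYP-D3(BJ)/def2-SVP in the gas phase that comes to 14.0 kcal/mol.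

What energy separates the two sides of the reaction? The level of the geometry gives a reaction energy of 2.9 kcal/mol in electronic energy between the separate, relaxed molecules of the two sides at B3LYP-D3(BJ)/def2-SVP in the gas phase. Next comes a reaction energy of -2.2 kcal/mol in electronic energy between the separate, relaxed molecules of the two sides at B3LYP/6-31G(d)//B3LYP-D3(BJ)/def2-SVP in the gas phase. The third value is a reaction energy of 6.3 kcal/mol in electronic energy between the separate, relaxed molecules of the two sides at B3LYP-D3(BJ)/6-31G(d)//B3LYP-D3(BJ)/def2-SVP in the gas phase.

How far does the barrier at each single-point level stand from the barrier at the geometry's own level? Take the levels in the same order as before.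

In electronic energy in the gas phase, the change from B3LYP-D3(BJ)/def2-SVP to B3LYP/6-31G(d)//B3LYP-D3(BJ)/def2-SVP raises the barrier, counted from the reactant at its lowest located minimum, by 1.9 kcal/mol.

The remaining level comes next. In electronic energy in the gas phase, the change from B3LYP-D3(BJ)/def2-SVP to B3LYP-D3(BJ)/6-31G(d)//B3LYP-D3(BJ)/def2-SVP raises the barrier, counted from the reactant at its lowest located minimum, by 2.2 kcal/mol. Outside that comparison, ωB97M-V/def2-TZVP, which benchmarks usually find more accurate, gives this step a barrier of 24.6 kcal/mol and a reaction energy of +10.8 kcal/mol on the same geometries.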